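The forecaster's first thought on seeing `CC[C:3]#[N+:9][CH2-:2].c1csc([C:4]#[CH:6])c1>>CC[C:3]1=[N:9][CH2:2][CH:6]=[C:4]1c1cccs1` went to the negatively charged carbon of the left-hand molecule. The step drawn here, read from left to right, is a 1,3-dipolar cycloaddition of a nitrile ylide to an alkyne. Partner A is `[CH2-:2][N+:9]#[C:3]CC`, which bears C2, C3 and N9, and partner B is `[CH:6]#[C:4]c1cccs1`, which bears C4 and C6.

Reading the drawing is easy enough. In partner A, C2 carries the negative charge, N9 the positive charge and C3 the ethyl group. In partner B, C4 carries the thiophene ring and C6 a single hydrogen. C3-C4 and C2-C6 are the new bonds. The drawn product holds a five-membered ring, with the thiophene ring hanging off it.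

The forecaster judged the dipole to be highly reactive. It pictured that reactivity gathered on C2. It reasoned that electrons should flow from C2 toward C6. The forecaster reasoned that the thiophene ring on C4 would help carry the charge developing there. It argued that C4 would then close onto C3, and that the ethyl group on C3 would slightly hold that bond back. The forecaster expected C2-C6 to be clearly shorter than C3-C4 at the transition state. It concluded that the transition state should come early because the step is strongly exothermic and the dipole so reactive. It guessed a figure for the barrier from those same considerations.

Now to the calculation, starting with the top of the climb. The optimised saddle point has a single imaginary frequency of 328i cm-1, and the path has a single stage. Within that motion, C3-C4 makes up 27% of the stretching of the two forming bonds in the imaginary mode, and C2-C6 makes up 73% of the stretching of the two forming bonds in the imaginary mode.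

Energies come next. Unless something else is named, an energy here is an electronic energy at ωB97M-V/def2-TZVP on geometries from B3LYP-D3(BJ)/def2-SVP in the gas phase and a barrier is counted from the separated molecules. Across the whole step the calculation finds a -96.8 kcal/mol reaction energy at ωB97M-V/def2-TZVP//B3LYP-D3(BJ)/def2-SVP in the gas phase, in electronic energy, between the separate, relaxed molecules of the two sides. The climb from the two partners comes out as a 7.0 kcal/mol barrier at ωB97M-V/def2-TZVP//B3LYP-D3(BJ)/def2-SVP in the gas phase, in electronic energy, above the separated molecules. The blind forecast of 9.0 kcal/mol for the barrier in electronic energy above the separated molecules at ωB97M-V/def2-TZVP//B3LYP-D3(BJ)/def2-SVP in the gas phase came out 2.0 kcal/mol too high, which counts as a hit.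

Now the geometry of the two new bonds. The optimised structure has C3-C4 measuring 2.50 Å at the transition state. The forecast of 2.60 Å for C3-C4 came out 0.10 Å too long, which counts as a hit. Its partner in the ring closure shows C2-C6 measuring 2.47 Å. The forecast of 2.20 Å for C2-C6 came out 0.27 Å too short. Set side by side, C3-C4 at the transition state, 2.50 Å, and C2-C6, 2.47 Å, are about the same. Turning to the product, the structure has C3-C4 measuring 1.50 Å at the product end of the path and C2-C6 measuring 1.50 Å.

The remaining questions concern bonding and the movement of electrons between the two molecules. Bond orders are Wiberg bond orders in the IAO basis and charges are IAO charges, at B3LYP-D3(BJ)/def2-SVP. Between the partners, partner A has given up 0.15 e of charge at the transition state, and partner B has taken up 0.15 e of charge at the transition state. The new bonds appear as C3-C4 with a bond order of 0.16 at the transition state and C2-C6 with a bond order of 0.22. Among the bonds already present in the drawing, the structure has C4-C6 with a bond order of 2.58 and C2-N9 with a bond order of 1.43.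

How far has the ring closure come at the top of the climb? C3-C4 stands at 15% of its change in bond order, and C2-C6 stands at 21% of its change in bond order. Put as one figure, the two forming bonds have made 18% of their change in bond order on average. The structure also carries a synchronicity of 0.83 at the transition state. The blind forecast that the transition state would be early holds: the transition state is early.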